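`C[CH:6]=[C:2]=O.CC(C)OC[CH:9]=[O:7]>>CC(C)OC[C@H:9]1[C@@H:6](C)[C:2](=O)[O:7]1`

`O=[C:2]=[CH:6]F.CC(C)OC[CH:9]=[O:7]>>CC(C)OC[C@@H:9]1[C@H:6](F)[C:2](=O)[O:7]1`

The pair shown is made of two reactions of a single class: from left to right as drawn, a [2+2] cycloaddition of a ketene with a carbonyl compound to a beta-lactone each time.

A single group differs between the two structures: the methyl member carries a methyl group on C6, and the fluoro member carries a fluoro group on that same atom. On the left-hand side of each reaction stand two molecules, a ketene and an aldehyde bearing an isopropoxy group on its chain. In the ketene, C2 is doubly bonded to C6, and C6 is the end carbon that holds the varied group. In the aldehyde, C9 is doubly bonded to O7. The right-hand side of each reaction is one molecule, a beta-lactone with a four-membered ring. That ring runs through C2, C6, C9 and O7. The same changes apply to both members. Two bonds form, C6-C9 and C2-O7. C6-C2 drops to a single bond, and C9-O7 drops to a single bond. The varied group stands directly on an atom whose bonds change, on both sides of the reaction: on the end carbon of the ketene on the left, and on the ring carbon C6 on the right, where C6 is bonded to both C2 and C9.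

The structures of reactants and products were optimised once, at B3LYP-D3(BJ)/def2-SVP, and their harmonic frequencies come from that level too; for both members the reaction energy is taken between the separate, relaxed molecules of the two sides, right-hand side less left-hand side; two reaction energies within 1.0 kcal/mol of each other are too close to call; otherwise the more negative one is named as the lower; the four reaction energies are computed at B3LYP-D3(BJ)/def2-SVP for the gas phase; in the free energies the temperature is 298.15 K and each molecule is an ideal gas at 1 atm; a product that is one molecule has less free motion than the two reactants had, and only the free energy counts that loss of entropy.

The methyl member's reaction energy in electronic energy amounts to -37.7 kcal/mol, the fluoro member's to -46.2 kcal/mol; the two differ by 8.5 kcal/mol, with the fluoro member the lower.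

The reaction energies in free energy are -18.2 kcal/mol (the methyl member) and -28.8 kcal/mol (the fluoro member), so that the fluoro member lies 10.6 kcal/mol lower.

Subtracting the methyl member's reaction energy from the fluoro member's gives the energy of a formal exchange: the fluoro member's reaction forwards, the methyl member's backwards.

On going from electronic energy to free energy the reaction energy of the methyl member shifts by +19.5 kcal/mol, the one of the fluoro member by +17.4 kcal/mol: the difference goes from -8.5 kcal/mol to -10.6 kcal/mol, a change of 2.1 kcal/mol.

Within the class (461 counted pairs from 357 reactions), one reaction energy shifts by 18.1 kcal/mol and a pair's difference by 0.3 kcal/mol (median sizes); in eight pairs out of ten the difference changes by 0.7 kcal/mol at most; 393 pairs can be ranked in electronic energy, and in free energy the ranking is unchanged in 378, reversed in none and lost, as too close, in 15; that count includes this pair.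

In the case of one more pair from this class, estimate the difference in free energy by the one in electronic energy; eight times out of ten the two lie within 0.7 kcal/mol; in 378 of the 393 ranked pairs the lower member stays the same; the 0.3 kcal/mol of a difference compares with 18.1 kcal/mol for a reaction energy on its own: at least double; whether the harmonic treatment is right in itself, these counts do not say.

This pair: a change of 2.1 kcal/mol in the difference, outside the 0.7 kcal/mol that covers eight pairs in ten; in electronic energy as in free energy, the lower reaction energy belongs to the fluoro member.

How often such an estimate holds was counted on some computed cases of the class; for further cases it may hold less often.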